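`C[C:6]1=[C:8](c2ncco2)[CH2:1][C:3](=[O:9])[CH2:4]1>>C[C:6]([C:8](c1ncco1)=[CH2:1])=[CH2:4].[C-:3]#[O+:9]`

`C[Si](C)(C)[C:8]1=[C:6](C)[CH2:4][C:3](=[O:9])[CH2:1]1>>C[Si](C)(C)[C:8]([C:6](C)=[CH2:4])=[CH2:1].[C-:3]#[O+:9]`

The two reactions drawn here belong to one class: read from left to right, each is a cheletropic loss of carbon monoxide from a cyclic ketone to a diene.

The single change between the two structures is the group on C8: the oxazol-2-yl member carries an oxazol-2-yl ring there, bonded through its carbon between nitrogen and oxygen, and the trimethylsilyl member carries a silicon atom with three methyl groups. Each reactant is a cyclic ketone with a five-membered ring. The ring runs from C1 through C3, C4 and C6 to C8 and closes back on C1. C3 is the carbonyl carbon, double-bonded to O9 and flanked by the methylene carbons C1 and C4, while C6 bears a methyl group and is double-bonded to C8. In both reactions two bonds break, C1-C3 and C4-C3, and none forms. C1-C8 rises to a double bond, C6-C4 rises to a double bond, C8-C6 drops to a single bond, and C3-O9 rises to a triple bond. The varied group stands on C8, an atom that keeps all its neighbours and is bonded directly to C1, one end of the breaking C1-C3 bond. The products are carbon monoxide, made up of C3 and O9, and an open-chain diene with methylene ends at C1 and C4, the methyl group on C6 and the varied group on C8.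

The kind of energy and the level stay the same throughout: electronic energy, at B3LYP-D3(BJ)/def2-SVP; at 1.0 kcal/mol or less a gap counts as too close to call; either member's barrier starts from the reactant at its lowest located minimum; both media are asked on one set of geometries, optimised in the gas phase.

In the gas phase one finds a barrier of 56.8 kcal/mol for the oxazol-2-yl member and of 55.6 kcal/mol for the trimethylsilyl member; the gap is 1.2 kcal/mol, and the lower barrier is the trimethylsilyl member's.

The barriers in a conductor-like polarizable continuum model of toluene are 58.2 kcal/mol for the oxazol-2-yl member and 57.0 kcal/mol for the trimethylsilyl member; between the two lies a gap of 1.2 kcal/mol, the trimethylsilyl member being the lower.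

The change from the gas phase to the conductor-like model of toluene moves the oxazol-2-yl member's barrier by +1.4 kcal/mol and the trimethylsilyl member's by +1.4 kcal/mol; the gap, the trimethylsilyl member's barrier less the oxazol-2-yl member's, stays at -1.2 kcal/mol: no move, to the tenth.

Across 320 counted pairs of 264 reactions in this class, a single barrier moves by a median of 1.1 kcal/mol, the gap of a pair by a median of 0.1 kcal/mol, signs left aside; eight of ten gaps keep within 0.3 kcal/mol; 131 of the pairs have a gap that is called in the gas phase: in the conductor-like model of toluene the order is kept in 122 of these, turned round in none and too close to call in 9; this pair is among those counted.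

With a further pair of the class in view, the gap in the gas phase carries over to the conductor-like model of toluene as it is, within 0.3 kcal/mol in eight cases of ten; against a gap's 0.1 kcal/mol, a barrier's own median move is 1.1 kcal/mol: twice as much or more; none of these numbers says how accurate the continuum model is.

Worked on this pair: a move of 0.0 kcal/mol, within the 0.3 kcal/mol that eight of ten keep; the pair's order holds: the trimethylsilyl member has the lower barrier in the gas phase and in the conductor-like model of toluene.

How often such an estimate holds was counted on some computed cases of the class; for further cases it may hold less often.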